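`C[C:1]1=[CH:4][S:8][C@H:7]1c1ccco1>>C/[C:1]([CH:4]=[S:8])=[CH:7]\c1ccco1`

`CC(C)O[C@@H:7]1[C:1](C)=[CH:4][S:8]1>>CC(C)O/[CH:7]=[C:1](\C)[CH:4]=[S:8]`

As drawn, from left to right, either reaction is a four-electron ring opening of a 2H-thiete.

One group separates the two structures: the substituent on C7, a furan ring in the 2-furyl member and an ether oxygen with its isopropyl group in the isopropoxy member. Each reactant is a four-membered ring of C1, C4, S8 and C7, with a double bond between C1 and C4. C1 carries a methyl group, C4 a hydrogen, and C7 a hydrogen beside the varied group. In the 2-furyl member C7 is joined to a carbon of the furan ring; in the isopropoxy member it is joined to the oxygen of the isopropoxy group. In both reactions S8-C7 is the one bond that breaks, which opens the ring, and no new bond forms between separate atoms. As drawn, S8-C4 rises to a double bond, C1-C7 rises to a double bond, and C4-C1 drops to a single bond. The varied group stands directly on C7, an atom of the bond that breaks. Each product is an open-chain unsaturated thioaldehyde: C1 bears the methyl group and the thioformyl group made of C4 and S8, and is double-bonded to C7, which bears its hydrogen and the varied group.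

Which barrier is the lower is said only for gaps over 1.0 kcal/mol; the zero of both barriers is the reactant at its lowest located minimum; the numbers compared are electronic energies in the gas phase; each structure is the one optimised at B3LYP-D3(BJ)/def2-SVP, whatever the level of its energy.

For the 2-furyl member the barrier at B3LYP/def2-SVP is 13.4 kcal/mol, for the isopropoxy member it is 8.3 kcal/mol; between the two lies a gap of 5.1 kcal/mol, the isopropoxy member being the lower.

The 2-furyl member's barrier stands at 13.8 kcal/mol and the isopropoxy member's at 8.8 kcal/mol at B3LYP-D3(BJ)/def2-SVP: the isopropoxy member has the lower barrier, by 5.0 kcal/mol.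

From B3LYP/def2-SVP to B3LYP-D3(BJ)/def2-SVP the 2-furyl member's barrier moves by +0.4 kcal/mol and the isopropoxy member's by +0.5 kcal/mol; the gap, the isopropoxy member's barrier less the 2-furyl member's, goes from -5.1 kcal/mol to -5.0 kcal/mol: a move of 0.1 kcal/mol.

Over 54 counted pairs, made of 45 reactions of this class, barriers move by 0.5 kcal/mol in the median, gaps by 0.2 kcal/mol, each taken without its sign; in eight of ten pairs the gap moves by 0.6 kcal/mol at most; the order that is called at B3LYP/def2-SVP, in 38 pairs, stands at B3LYP-D3(BJ)/def2-SVP in 37, is turned round in none and is too close to call in 1; the count takes in this pair too.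

With a further pair of the class in view, the gap at B3LYP-D3(BJ)/def2-SVP is estimated as the gap at B3LYP/def2-SVP, plus or minus 0.6 kcal/mol in eight cases of ten; a barrier by itself moves by 0.5 kcal/mol in the median, at least twice as far as a gap (0.2 kcal/mol); these numbers are on the change of level alone, not on how true either level is.

Here the gap moves by 0.1 kcal/mol, which is within the allowance of 0.6 kcal/mol; and the order stands: the lower barrier is the isopropoxy member's at B3LYP/def2-SVP and at B3LYP-D3(BJ)/def2-SVP.

How often such an estimate holds was counted on some computed cases of the class; for further cases it may hold less often.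

B3LYP-D3(BJ)/def2-SVP puts the barriers too low: on the same geometries ωB97M-V/def2-TZVP gives 22.6 kcal/mol for the 2-furyl member and 14.4 kcal/mol for the isopropoxy member.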